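The bromo member: `Cl[C:1]1=[C:8](Br)[O:10][C:5](=[O:4])[C:7]1=[O:2]>>[O+:4]#[C-:5].Cl[C:1]([C:8](Br)=[O:10])=[C:7]=[O:2]`. The isopropyl member: `CC(C)[C:8]1=[C:1](Cl)[C:7](=[O:2])[C:5](=[O:4])[O:10]1>>CC(C)[C:8]([C:1](Cl)=[C:7]=[O:2])=[O:10].[C-:5]#[O+:4]`. Read from left to right, both reactions drawn here are of one class: each is a loss of carbon monoxide from a furan-2,3-dione to an alpha-oxoketene.

Both the bromo member and the isopropyl member start from the same kind of five-membered ring, built from four carbon atoms and one oxygen atom and carrying a chlorine atom and two carbonyl groups on neighbouring ring carbons. In each reactant the ring runs C1, C8, O10, C5, C7 and back to C1, with a double bond between C1 and C8. C5 is a carbonyl carbon bonded to O4 and to the ring oxygen O10; C7 is a carbonyl carbon bonded to O2; C1 bears the chlorine atom. Two bonds break, O10-C5 and C5-C7, and no bond forms. C5 departs with O4 as carbon monoxide, and C5-O4 rises to a triple bond. In the open chain, O10-C8 rises to a double bond, C1-C8 drops to a single bond and C7-C1 rises to a double bond. C7 and O2 make up the ketene end on C1, and C8 and O10 make up a carbonyl group. The one group changed is the substituent on C8: a bromine atom in the bromo member, an isopropyl group in the isopropyl member. C8 is an atom that neither breaking bond touches, and it stands next to O10, one end of the breaking bond O10-C5. The bromo member gives an acyl bromide, the isopropyl member a ketone.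

Gaps of 1.0 kcal/mol or less are left uncalled; the geometries come from the gas phase for both media; the two barriers have the same kind of zero: the reactant at its lowest located minimum; the kind of energy and the level stay the same throughout: electronic energy, at B3LYP-D3(BJ)/def2-SVP. For the bromo member the barrier in the gas phase is 21.7 kcal/mol, for the isopropyl member it is 30.7 kcal/mol: the two lie 9.0 kcal/mol apart, and the bromo member has the lower barrier. The barriers in a conductor-like polarizable continuum model of acetonitrile are 23.4 kcal/mol for the bromo member and 34.2 kcal/mol for the isopropyl member: the two lie 10.8 kcal/mol apart, and the bromo member has the lower barrier. Going from the gas phase to the conductor-like model of acetonitrile, the barrier of the bromo member moves by +1.7 kcal/mol, that of the isopropyl member by +3.5 kcal/mol; the gap between the two, counted as the isopropyl member's barrier less the bromo member's, changes from +9.0 kcal/mol to +10.8 kcal/mol, by 1.8 kcal/mol. Taking the counted pairs of the class together, 345 pairs of 238 reactions, a barrier's move has a median size of 3.0 kcal/mol, a gap's move one of 0.4 kcal/mol, and eight of ten gaps move by no more than 0.9 kcal/mol; where the gap is called in the gas phase, in 196 pairs, the order holds in the conductor-like model of acetonitrile in 183, turns in none and is too close to call in 13; the count takes in this pair too. Where a further pair of the class comes in, carry the gap over from the gas phase to the conductor-like model of acetonitrile unchanged and allow 0.9 kcal/mol, which covers eight cases of ten; a single barrier is another matter: its median move, 3.0 kcal/mol, is at least twice the gap's, 0.4 kcal/mol; what is counted is what the change of medium does to a pair's gap, not the error of the continuum model. For this pair the gap's move is 1.8 kcal/mol: beyond the 0.9 kcal/mol that covers eight cases of ten; and the order stands: the lower barrier is the bromo member's in the gas phase and in the conductor-like model of acetonitrile.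

How often such an estimate holds was counted on some computed cases of the class; for further cases it may hold less often.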